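What sits on the reacting atoms? The reaction as drawn is `CC[C:4]#[N+:6][S-:3].FC(F)(F)Oc1ccc([C:5]#[N:1])cc1>>CC[c:4]1[n:6][s:3][c:5](-c2ccc(OC(F)(F)F)cc2)[n:1]1`. On the left, an ethyl group stands on C4, which is triple-bonded to N6. N6 carries a positive charge and is joined to S3, which carries a negative one. In the other molecule, C5 stands on a phenyl ring with a trifluoromethoxy group at the para position, and N1 is bound to C5 alone, by a triple bond. Two bonds form, C4-N1 and S3-C5. The product holds a five-membered ring with one sulfur and two nitrogen atoms.

The step drawn here, read from left to right, is a 1,3-dipolar cycloaddition of a nitrile sulfide to a cyano group.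

What does a number for this step rest on? The saddle point and the minima on both sides were optimised at B3LYP-D3(BJ)/def2-SVP, and each other level here is a single point on those geometries. Here the level is B3LYP-D3(BJ)/def2-SVP in the gas phase, energies are told in electronic energy and a barrier is measured from the complex of the two partners, save where something else is named. How high is this barrier, and how far does its value depend on the level at which the energy is taken? Does the reaction energy differ by the same amounts?

Take the shifts one level at a time. Start with the level closest in name to the reference. What does it do to the barrier? With B3LYP-D3(BJ)/def2-SVP as the reference, B3LYP/6-31G(d)//B3LYP-D3(BJ)/def2-SVP gives a barrier, counted from the complex of the two partners, that is 3.0 kcal/mol higher, in electronic energy in the gas phase. Two levels then share one functional on two basis sets, and each has to be asked separately. With B3LYP-D3(BJ)/def2-SVP as the reference, M06-2X/6-311+G(d,p)//B3LYP-D3(BJ)/def2-SVP gives a barrier, counted from the complex of the two partners, that is 3.1 kcal/mol higher, in electronic energy in the gas phase. With B3LYP-D3(BJ)/def2-SVP as the reference, M06-2X/def2-TZVP//B3LYP-D3(BJ)/def2-SVP gives a barrier, counted from the complex of the two partners, that is 3.3 kcal/mol higher, in electronic energy in the gas phase. Does every level shift the barrier the same way? The next one to check uses the basis set of the reference. With B3LYP-D3(BJ)/def2-SVP as the reference, PBE0-D3(BJ)/def2-SVP//B3LYP-D3(BJ)/def2-SVP gives a barrier, counted from the complex of the two partners, that is 1.2 kcal/mol lower, in electronic energy in the gas phase. One level remains, a further functional on a basis set already met. With B3LYP-D3(BJ)/def2-SVP as the reference, ωB97M-V/def2-TZVP//B3LYP-D3(BJ)/def2-SVP gives a barrier, counted from the complex of the two partners, that is 2.4 kcal/mol higher, in electronic energy in the gas phase.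

Shifts leave open where the barrier itself stands. What is its height at each level? One set of structures, the saddle point and the minima on both sides as optimised at B3LYP-D3(BJ)/def2-SVP, gives a barrier in electronic energy above the complex of the two partners in the gas phase of 13.2 kcal/mol at B3LYP-D3(BJ)/def2-SVP, 16.2 kcal/mol at B3LYP/6-31G(d), 16.3 kcal/mol at M06-2X/6-311+G(d,p), 16.5 kcal/mol at M06-2X/def2-TZVP, 12.0 kcal/mol at PBE0-D3(BJ)/def2-SVP and 15.6 kcal/mol at ωB97M-V/def2-TZVP.

Now the reaction energies, in the same order of levels. Counting through them, the calculation has a reaction energy of -43.3 kcal/mol at B3LYP-D3(BJ)/def2-SVP in the gas phase, in electronic energy, between the minima at the two ends of the path. Beside it stands a reaction energy of -39.6 kcal/mol at B3LYP/6-31G(d)//B3LYP-D3(BJ)/def2-SVP in the gas phase, in electronic energy, between the minima at the two ends of the path. The pair on one functional has a reaction energy of -42.1 kcal/mol at M06-2X/6-311+G(d,p)//B3LYP-D3(BJ)/def2-SVP in the gas phase, in electronic energy, between the minima at the two ends of the path and a reaction energy of -43.9 kcal/mol at M06-2X/def2-TZVP//B3LYP-D3(BJ)/def2-SVP in the gas phase, in electronic energy, between the minima at the two ends of the path. Then comes a reaction energy of -53.7 kcal/mol at PBE0-D3(BJ)/def2-SVP//B3LYP-D3(BJ)/def2-SVP in the gas phase, in electronic energy, between the minima at the two ends of the path. The last of the six is a reaction energy of -48.3 kcal/mol at ωB97M-V/def2-TZVP//B3LYP-D3(BJ)/def2-SVP in the gas phase, in electronic energy, between the minima at the two ends of the path.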